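`C/[CH:5]=[CH:1]/N.N/[CH:7]=[N:4]\O`

Look at the ring of four reacting atoms at the saddle point of this step: C5, C7, N4 and C1. They come from this reaction: `C/[CH:5]=[CH:1]/N.N/[CH:7]=[N:4]\O>>C[C@H:5]1[C@H:7](N)[N:4](O)[C@@H:1]1N`. Read the two partners off the drawing. In the first, C1 and C5 are joined by a double bond, C1 carries an amino group and C5 a methyl group. In the second, C7 and N4 are joined by a double bond, C7 carries an amino group and N4 a hydroxy group. What has to change? C5-C7 forms and C1-N4 forms, in the same step. C1-C5 drops to a single bond, and C7-N4 drops to a single bond.

The saddle point and the minima on both sides were optimised at B3LYP-D3(BJ)/def2-SVP, and every other level you meet today is a single point on those geometries. So what do you ask? How high is the barrier, and how far does that number differ from one level to another?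

For all that comes now, the level is B3LYP-D3(BJ)/def2-SVP in the gas phase and the energies are given in electronic energy, unless something else is named; a barrier is counted from the separated molecules. Begin with the level of the geometries themselves, where the calculation finds a barrier of 48.6 kcal/mol in electronic energy above the separated molecules at B3LYP-D3(BJ)/def2-SVP in the gas phase.

Which level comes next? Take the one with the same basis set. It gives a barrier of 55.4 kcal/mol in electronic energy above the separated molecules at B3LYP/def2-SVP//B3LYP-D3(BJ)/def2-SVP in the gas phase.

And the remaining level, with another functional and another basis set? There you read a barrier of 54.0 kcal/mol in electronic energy above the separated molecules at M06-2X/def2-TZVP//B3LYP-D3(BJ)/def2-SVP in the gas phase.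

Now hold each of these against the geometry's own level, in the same order. Going from B3LYP-D3(BJ)/def2-SVP to B3LYP/def2-SVP//B3LYP-D3(BJ)/def2-SVP, in electronic energy in the gas phase, raises the barrier, counted from the separated molecules, by 6.8 kcal/mol. For the remaining level, going from B3LYP-D3(BJ)/def2-SVP to M06-2X/def2-TZVP//B3LYP-D3(BJ)/def2-SVP, in electronic energy in the gas phase, raises the barrier, counted from the separated molecules, by 5.3 kcal/mol.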